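`CCOC(=O)CC[C@H:3]([CH3:9])[O:4][C:1](SC)=[S:5]>>CCOC(=O)CC[CH:3]=[CH2:9].CS[C:1](=[O:4])[SH:5]`

`CS[C:1](=[S:5])[O:4][C@H:3](CCCOC(C)=O)[CH3:9]>>CS[C:1]([SH:5])=[O:4].CC(=O)OCCC[CH:3]=[CH2:9]`

As drawn, from left to right, either reaction is a Chugaev elimination.

The reacting core is the same in the ethoxycarbonyl member and the acetoxymethyl member: a methyl xanthate of a secondary alcohol. The carbinol carbon C3 carries one hydrogen, a carbon chain and the methyl carbon C9, which holds H9. Through O4, C3 is bonded to C1, which bears a methylthio group and a double bond to the thione sulfur S5. In both reactions one bond forms, H9-S5, and two break, H9-C9 and C3-O4, and the reacting atoms C3, C9, H9, S5, C1 and O4 form a ring of six atoms at the transition state. C9-C3 rises to a double bond, O4-C1 rises to a double bond, and C1-S5 drops to a single bond. The one group that is changed ends the chain on C3. Two methylene units separate C3 from an ethoxycarbonyl group in the ethoxycarbonyl member and from an acetoxymethyl group in the acetoxymethyl member. This group stands further off, neither on a reacting atom nor next to one. Each member gives a terminal alkene with its double bond between C3 and C9, keeping the chain and its group. The second product is shared: C1 holds the methylthio group, a double bond to O4 and the thiol sulfur S5 bearing the former H9.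

Both members' barriers are counted from the reactant at its lowest located minimum; the kind of energy and the medium stay the same throughout: electronic energy, in the gas phase; which barrier is the lower is said only for gaps over 1.0 kcal/mol; the energies at both levels rest on the geometries optimised at B3LYP-D3(BJ)/def2-SVP.

At B3LYP/def2-SVP one finds a barrier of 34.7 kcal/mol for the ethoxycarbonyl member and of 37.4 kcal/mol for the acetoxymethyl member; between the two lies a gap of 2.7 kcal/mol, the ethoxycarbonyl member being the lower.

At B3LYP-D3(BJ)/def2-SVP the calculation gives 34.4 kcal/mol for the ethoxycarbonyl member and 35.0 kcal/mol for the acetoxymethyl member: 0.6 kcal/mol apart, and so too close to call.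

From B3LYP/def2-SVP to B3LYP-D3(BJ)/def2-SVP the ethoxycarbonyl member's barrier moves by -0.3 kcal/mol and the acetoxymethyl member's by -2.4 kcal/mol; the acetoxymethyl member's barrier less the ethoxycarbonyl member's makes a gap of +2.7 kcal/mol before the change and of +0.6 kcal/mol after, a move of 2.1 kcal/mol.

Taking the counted pairs of the class together, 119 pairs of 134 reactions, by size, the median move is 0.6 kcal/mol for a barrier and 1.2 kcal/mol for a gap, and eight gaps of ten move by 2.2 kcal/mol or less; of the 89 pairs whose gap is called at B3LYP/def2-SVP, the order at B3LYP-D3(BJ)/def2-SVP is the same in 65, the reverse in 2 and too close to call in 22; the class's count takes in this pair too.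

With a further pair of the class in view, the gap at B3LYP/def2-SVP carries over to B3LYP-D3(BJ)/def2-SVP as it is, within 2.2 kcal/mol in eight cases of ten; a barrier by itself moves by 0.6 kcal/mol in the median, no further than a gap (1.2 kcal/mol); none of these numbers says how accurate either level is.

Here the gap moves by 2.1 kcal/mol, which is within the allowance of 2.2 kcal/mol; the pair's order, called at B3LYP/def2-SVP, comes too close to call at B3LYP-D3(BJ)/def2-SVP.

How often such an estimate holds was counted on some computed cases of the class; for further cases it may hold less often.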